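A: On seeing `FC(F)(F)O[C:5](=[CH2:7])/[CH:3]=[CH:6]\[CH3:1]` beside `FC(F)(F)O/[C:5]([CH3:7])=[CH:3]/[CH:6]=[CH2:1]`, the forecaster thought of a hydrogen shift across a diene. H1 sits on the methyl carbon C1 and ends on the methylene carbon C7.

B: Read me the bonds as drawn.

A: H1-C1 breaks and H1-C7 forms. C1-C6 rises to a double bond. C3-C5 rises to a double bond. C6-C3 drops to a single bond. C5-C7 drops to a single bond. The trifluoromethoxy group stands on C5.

B: How did the forecaster get from there to a barrier?

A: The forecaster reasoned that the methyl group would lie close to C7, given the configuration at the double bond between C3 and C6. It reasoned that the hydrogen would have to be bound to both end carbons at once while the chain closes up around it, and it expected this to be costly. For the group on C5, the forecaster pictured an oxygen lone pair that would help the delocalised saddle point, and it thought the trifluoromethyl group would pull that help back. The forecaster concluded that the barrier should come out only slightly under that of an unsubstituted pentadiene.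

B: And the look of the saddle point?

A: The forecaster judged that the two sides would be close in energy, with the product expected to profit slightly from the extra substituent on its enol ether double bond. From that near balance the forecaster inferred that the transition state should be central. It expected the hydrogen to be almost equally distant from C1 and C7, and it guessed that the breaking bond would be the longer of the two by a hair.

B: Then the geometry. Where does H1 begin and end?

A: The optimised structures have H1-C1 measuring 1.10 Å at the reactant end of the path, and on the other side H1-C7 measuring 1.10 Å at the product end of the path.

B: And the breaking bond at the saddle point?

A: There the calculation finds H1-C1 measuring 1.43 Å at the transition state. The forecast of 1.43 Å for H1-C1 came out exactly right, which counts as a hit.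

B: The forming one?

A: The same structure shows H1-C7 measuring 1.44 Å. On this distance, the forecast of 1.41 Å for H1-C7 came out 0.03 Å too short, which counts as a hit.

B: Lengths are one view. What do the bond orders say, and what kind are they?

A: A word on definitions: the bond orders are of Wiberg's kind, in the IAO basis and the charges are IAO charges, at B3LYP-D3(BJ)/def2-SVP. For the two bonds to hydrogen, H1-C1 has made 52% of its change in bond order at the transition state, and H1-C7 has made 48% of its change in bond order.

B: The carbon chain?

A: Along the chain stand C1-C6 with a bond order of 1.39, C6-C3 with a bond order of 1.46 and C3-C5 with a bond order of 1.40. The remaining link is C5-C7 with a bond order of 1.35.

B: Does the hydrogen change its charge on the way?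

A: The charges give H1 with a charge of 0.14 e at the reactant end of the path and H1 with a charge of 0.15 e at the transition state.

B: How do the changes run as a whole?

A: The path runs in one stage, and the analysis assigns a synchronicity of 0.97 at the transition state. On average the two forming and breaking bonds stand at 50% of their change in bond order at the transition state.

B: That brings us to the position of the saddle point on the path.

A: The blind forecast that the transition state would be central holds: this is a central transition state.

B: Now energies. Under which convention?

A: The convention is this: unless something else is named, an energy here is an electronic energy at ωB97M-V/def2-TZVP on geometries from B3LYP-D3(BJ)/def2-SVP in the gas phase, and a barrier is counted from the minimum at the reactant end of the path. Between the two ends the calculation gives a reaction energy of -0.1 kcal/mol in electronic energy between the minima at the two ends of the path at ωB97M-V/def2-TZVP//B3LYP-D3(BJ)/def2-SVP in the gas phase.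

B: Does a surrounding medium matter for the climb?

A: In the polar case, going from the gas phase to the SMD (solvation model based on density) continuum model of acetonitrile at B3LYP-D3(BJ)/def2-SVP, in electronic energy, moves the barrier, counted from the reactant at its lowest located minimum, by 0.5 kcal/mol, which counts as about the same.

B: And the climb itself? Give me one of the other functionals as well.

A: On the same structures one obtains a barrier of 37.3 kcal/mol in electronic energy above the minimum at the reactant end of the path at M06-2X/6-311+G(d,p)//B3LYP-D3(BJ)/def2-SVP in the gas phase. The reference treatment yields a barrier of 37.7 kcal/mol in electronic energy above the minimum at the reactant end of the path at ωB97M-V/def2-TZVP//B3LYP-D3(BJ)/def2-SVP in the gas phase.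

B: Which leaves the height.

A: As to that, the blind forecast of 35.5 kcal/mol for the barrier in electronic energy above the minimum at the reactant end of the path at ωB97M-V/def2-TZVP//B3LYP-D3(BJ)/def2-SVP in the gas phase came out 2.2 kcal/mol too low.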